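`[F:3][C:9][F:8].COc1ccccc1C(C)(C)[C:2]#[CH:1]`

The carbene carbon C9 bears two fluorine atoms, F3 and F8, and the alkyne carbon C2 stands next to a quaternary carbon in the reaction `[F:3][C:9][F:8].COc1ccccc1C(C)(C)[C:2]#[CH:1]>>COc1ccccc1C(C)(C)[C:2]1=[CH:1][C@:9]1([F:3])[F:8]`. The step drawn here, read from left to right, is an addition of a singlet carbene to an alkyne (a cyclopropene forms). The left side of the arrow holds two molecules, and the right side holds one. The carbene is `[F:3][C:9][F:8]`: C9 is bonded to F3 and F8 and to nothing else, and it carries no formal charge. The alkyne is `[CH:1]#[C:2]C(C)(C)c1ccccc1OC`, with a terminal triple bond between C1 and C2. C1 is the open end of the alkyne and bears one hydrogen. C2 bears the quaternary carbon, which holds two methyl groups and a benzene ring. On that ring, a methoxy group stands on the carbon next to the point of attachment, in the ortho position. Neither C1 nor C2 carries a heteroatom. Between the two sides of the arrow, two bonds form, C9-C1 and C9-C2, and both end at the carbene carbon. C1-C2 is drawn as a triple bond on the left and as a double bond on the right. The product `COc1ccccc1C(C)(C)[C:2]1=[CH:1][C:9]1([F:3])[F:8]` contains a new three-membered ring of C1, C2 and C9, in which C9 bears F3 and F8, C1 bears its hydrogen and C2 bears the quaternary carbon. On geometries from B3LYP-D3(BJ)/def2-SVP throughout: electronic energies in the gas phase, with barriers from the separated molecules. This step's barrier reads 4.0 kcal/mol at B3LYP-D3(BJ)/def2-SVP and 10.8 kcal/mol at ωB97M-V/def2-TZVP, a move by +6.8 kcal/mol. The 46 steps of its class computed alike show +6.7 kcal/mol in the median for that change, eight of ten between +5.7 kcal/mol and +7.3 kcal/mol: this step lies inside that span. The barrier at B3LYP-D3(BJ)/def2-SVP with the class's median added came within 1.0 kcal/mol of the barrier at ωB97M-V/def2-TZVP in eight of ten or more of these steps: allow for as much on a next step of the class. For this step too the sum came within the allowance: 10.7 kcal/mol, 0.1 kcal/mol from its barrier at ωB97M-V/def2-TZVP; without the median added the miss is 6.8 kcal/mol; this step is one of the 46 steps counted.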